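`COC(=O)[C:4]1=[C:2](C(F)(F)F)[C@@H:10]2[C:7](F)=[CH:8][C@H:3]1[C:11](=O)[O:6]2`

Two bonds have to break in this step, C3-C11 and C10-O6, and none has to form between atoms that were apart. Here is the reaction as drawn: `COC(=O)[C:4]1=[C:2](C(F)(F)F)[C@@H:10]2[C:7](F)=[CH:8][C@H:3]1[C:11](=O)[O:6]2>>O=[C:11]=[O:6].COC(=O)[c:4]1[cH:3][cH:8][c:7](F)[cH:10][c:2]1C(F)(F)F`.

Take the reactant apart with me. You will find that C3 and C10 are bridgeheads, joined by three bridges of two atoms each. The first bridge holds the double bond between C4 and C2, with the ester group on C4 and the trifluoromethyl group on C2. The second holds the double bond between C7 and C8, with fluorine on C7. The third is the lactone bridge, C11 and O6, and C11 carries the carbonyl oxygen.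

Now lift that third bridge out and count what stays: a carbon ring of six atoms. On the right of the arrow you see that ring as a benzene ring, and you see C11 and O6 again in carbon dioxide. Each bridgehead, C3 and C10, gives up one bond and stays in the ring.

As drawn, from left to right, this step is a retro-Diels-Alder loss of carbon dioxide from the bicyclic adduct of a 2-pyrone and an alkyne.

Two conventions before we walk the path. Energies are given in electronic energy at B3LYP-D3(BJ)/def2-SVP in the gas phase, unless something else is named, and a barrier is counted from the minimum at the reactant end of the path. Also, by bond order is meant the Wiberg bond order in the IAO basis.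

Keep your eye on C3-C11 and C10-O6 as you set out from the reactant end: 23% into the stretch of the path in which the bonds change, the electronic energy at B3LYP-D3(BJ)/def2-SVP in the gas phase stands at 14.0 kcal/mol above the minimum at the reactant end of the path; C3-C11 is 1.68 Å long (bond order 0.75), C10-O6 is 1.77 Å long (0.64).

Where does the transition state lie? The transition state lies at 36% of the stretch of the path in which the bonds change. Judged by how far the bond changes have come, the transition state is early. Along the path the bonds change in one stage.

How high is the climb? It comes out as a barrier of 16.5 kcal/mol in electronic energy above the minimum at the reactant end of the path at B3LYP-D3(BJ)/def2-SVP in the gas phase. Right beside it stands a barrier of 21.3 kcal/mol in electronic energy above the minimum at the reactant end of the path at ωB97M-V/def2-TZVP//B3LYP-D3(BJ)/def2-SVP in the gas phase.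

Now take C3-C11 and C10-O6 again, on the other side of the saddle: 99% into the stretch of the path in which the bonds change, the electronic energy at B3LYP-D3(BJ)/def2-SVP in the gas phase stands at 26.3 kcal/mol below the minimum at the reactant end of the path; C3-C11 is 2.38 Å long (bond order 0.07), C10-O6 is 2.33 Å long (0.02).

The point at 99% of that stretch is not the path's end: its energy stands 30.5 kcal/mol above the minimum at the product end of the path. For the whole step the calculation gives a -56.8 kcal/mol reaction energy in electronic energy between the minima at the two ends of the path at B3LYP-D3(BJ)/def2-SVP in the gas phase.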